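For two computed reactions that each start from one molecule, which bonds change as drawn, and what becomes of each barrier on the way from electronic energy to free energy?

The first reaction is `[H]/N=[CH:7]/[O:16][CH:12](N)[NH2:5]>>[H]/[N:5]=[CH:12]/N.N=[C:7]=[O:16].[H][H]`. In the reactant, C7 is an imine carbon. It is double-bonded to an unlabelled nitrogen that bears a hydrogen, it carries H7, and it is single-bonded to O16. O16 is the oxygen that bridges C7 and C12. C12 is a saturated carbon with four single bonds: to a hydrogen, to O16, to an unlabelled amino group and to N5. N5 is the nitrogen of the other amino group, and H5 is one of its two hydrogens. Read round, H7, C7, O16, C12, N5 and H5 are the ring of six atoms at the transition state. One bond is made: H7-H5 forms. Three bonds are given up: C7-H7 breaks, C12-O16 breaks and N5-H5 breaks. C7-O16 rises to a double bond, and C12-N5 rises to a double bond. At the end there is dihydrogen, `[H][H]`, built from a hydrogen that sat on carbon and one that sat on nitrogen. Beside it stands isocyanic acid, `N=[C:7]=[O:16]`, in which C7 holds two double bonds. The remaining piece is formamidine, `[H]/[N:5]=[CH:12]/N`, in which C12 keeps its hydrogen and the unlabelled amino group.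

The second reaction is `C([CH:8]=[O:11])[CH2:4][CH:3]=[O:15]>>C1[C@@H:8]([OH:11])[O:15][CH:3]=[CH:4]1`. Its reactant is a chain of four carbons with an aldehyde group at each end. C8 is one aldehyde carbon and O11 its oxygen; C3 is the other aldehyde carbon and O15 its oxygen. C4 is the methylene carbon next to C3, and H4 is one of its two hydrogens. An unlabelled methylene carbon joins C4 to C8. H4, C4, C3, O15, C8 and O11 are the ring of six atoms at the transition state. Two bonds are made: O11-H4 forms and O15-C8 forms. One bond is given up: C4-H4 breaks. C3-C4 rises to a double bond, O15-C3 drops to a single bond, and C8-O11 drops to a single bond. The product is a ring of five atoms, four carbons and one oxygen. It has a hydroxyl group on one carbon next to the ring oxygen and a carbon-carbon double bond that starts at the other. Both aldehyde groups are gone.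

Where do the drawings run parallel, and where do they part? Both reactions pass through a ring of six reacting atoms, and two bonds in the first and three in the second change their order in addition to those made and given up. The first reaction has three nitrogens and one oxygen among its heavy atoms; the second has two oxygens and no nitrogen. In the first reaction two named hydrogens leave their heavy atoms and join each other; in the second one named hydrogen passes from carbon to oxygen. The first reaction cuts a chain at its bridging oxygen; the second closes a chain into a ring. On the count of molecules, the first reaction's one reactant molecule ends as three molecules, the second reaction's stays one; in both a hydrogen is among the atoms whose bonds form or break.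

Next come the energies. Each barrier is counted from the minimum at the reactant end of the path; all stand at ωB97M-V/def2-TZVP on geometries from B3LYP-D3(BJ)/def2-SVP in the gas phase. Temperature 298.15 K; zero-point and thermal terms from the frequencies at B3LYP-D3(BJ)/def2-SVP. The barrier of the first reaction, kind by kind, in kcal/mol: 44.3 (electronic energy), 37.4 (with zero-point energy), 37.7 (enthalpy), 36.7 (free energy, harmonic, 1 atm), 36.8 (free energy, low modes after Grimme, 1 M). The barrier of the second reaction, kind by kind, in kcal/mol: 44.5 (electronic energy), 43.0 (with zero-point energy), 42.0 (enthalpy), 44.2 (free energy, harmonic, 1 atm), 43.9 (free energy, low modes after Grimme, 1 M).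

What does zero-point energy do to each barrier? Adding zero-point energy moves the first reaction's barrier by -6.9 kcal/mol and the second reaction's by -1.5 kcal/mol: the first reaction's step is the lower by 5.4 kcal/mol. Which step counts for most in each reaction? In the calculation, the step that moves the barrier most is zero-point energy in the first reaction (-6.9 kcal/mol) and the entropy term in the second (+2.2 kcal/mol). What happens between enthalpy and free energy? Going from enthalpy to free energy (harmonic, 1 atm) moves the second reaction's barrier by +2.2 kcal/mol and the first reaction's by -1.0 kcal/mol: the second reaction's step is the higher by 3.2 kcal/mol. What does the change of standard state do? Moving the standard state from 1 atm to 1 M leaves both free-energy barriers as they are: in each reaction one species goes in and one saddle point comes out. Where do the two barriers stand at the start and at the end of the series? The two barriers, within 1.0 kcal/mol of each other in electronic energy, lie 7.1 kcal/mol apart in free energy (low modes after Grimme, 1 M), the second reaction's the higher. How does this pair stand among other pairs of its kind? As in 73 of 100 pairs of this kind, the reaction whose molecule ends as more has the lower zero-point step.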